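`[OH+]=C(/[CH:8]=[CH:1]/F)/[CH:6]=[CH:4]/c1ccccc1`

Start with what stands on the atoms that must meet. C4 carries the phenyl ring and C1 carries a fluorine. C4 is bonded to C6 and C1 is bonded to C8, and both C6 and C8 sit on the central carbon, which bears the protonated oxygen and its formal positive charge. The reaction as drawn is `[OH+]=C(/[CH:8]=[CH:1]/F)/[CH:6]=[CH:4]/c1ccccc1>>OC1=[CH:6][C@H:4](c2ccccc2)[C@@H:1](F)[CH+:8]1`. The step drawn here, read from left to right, is a Nazarov cyclisation.

The new bond is C1-C4. C1-C8 drops to a single bond, C6-C4 drops to a single bond, and the bond between C6 and the central carbon rises to a double bond. The product as drawn holds a five-membered ring. Its formal positive charge stands on C8, and the oxygen is now a hydroxyl group.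

A synthetic chemist wants one number for this step, but which one? How high is the saddle point, and how far does that figure move with the kind of energy and the method?

The level is ωB97M-V/def2-TZVP//B3LYP-D3(BJ)/def2-SVP in the gas phase and the energies are given in electronic energy, unless something else is named; a barrier is counted from the reactant at its lowest located minimum. For this step the calculation gives a barrier of 25.0 kcal/mol in electronic energy above the reactant at its lowest located minimum at ωB97M-V/def2-TZVP//B3LYP-D3(BJ)/def2-SVP in the gas phase.

With the zero-point term included, the step stands at a barrier of 24.0 kcal/mol in electronic energy with zero-point energy above the reactant at its lowest located minimum at ωB97M-V/def2-TZVP//B3LYP-D3(BJ)/def2-SVP in the gas phase. Enthalpy gives a barrier of 23.3 kcal/mol in enthalpy above the reactant at its lowest located minimum at ωB97M-V/def2-TZVP//B3LYP-D3(BJ)/def2-SVP in the gas phase. Going from electronic energy to enthalpy at B3LYP-D3(BJ)/def2-SVP in the gas phase lowers the barrier, counted from the reactant at its lowest located minimum, by 1.7 kcal/mol.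

Free energy comes next, and the harmonic treatment shows a barrier of 25.4 kcal/mol in free energy (harmonic, 1 atm) above the reactant at its lowest located minimum at ωB97M-V/def2-TZVP//B3LYP-D3(BJ)/def2-SVP in the gas phase. Going from electronic energy to free energy (harmonic, 1 atm) at B3LYP-D3(BJ)/def2-SVP in the gas phase moves the barrier, counted from the reactant at its lowest located minimum, by 0.4 kcal/mol, which counts as about the same. The low-mode treatment gives a barrier of 25.0 kcal/mol in free energy (low modes after Grimme, 1 atm) above the reactant at its lowest located minimum at ωB97M-V/def2-TZVP//B3LYP-D3(BJ)/def2-SVP in the gas phase. Going from electronic energy to free energy (low modes after Grimme, 1 atm) at B3LYP-D3(BJ)/def2-SVP in the gas phase moves the barrier, counted from the reactant at its lowest located minimum, by 0.0 kcal/mol, which counts as about the same.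

The standard state of a free energy for dissolved species is the fixed molar concentration at which each species is counted, in place of a fixed gas pressure. On that footing the harmonic treatment shows a barrier of 25.4 kcal/mol in free energy (harmonic, 1 M) above the reactant at its lowest located minimum at ωB97M-V/def2-TZVP//B3LYP-D3(BJ)/def2-SVP in the gas phase. The low-mode treatment shows a barrier of 25.0 kcal/mol in free energy (low modes after Grimme, 1 M) above the reactant at its lowest located minimum at ωB97M-V/def2-TZVP//B3LYP-D3(BJ)/def2-SVP in the gas phase.

Now keep the geometries and change the method. With the saddle point and the minima on both sides kept as optimised at B3LYP-D3(BJ)/def2-SVP, the barrier in electronic energy above the reactant at its lowest located minimum in the gas phase comes to 30.1 kcal/mol at B3LYP-D3(BJ)/def2-SVP, 29.2 kcal/mol at B3LYP-D3(BJ)/6-31G(d), 30.0 kcal/mol at B3LYP-D3(BJ)/def2-TZVP, 26.7 kcal/mol at M06-2X/6-31G(d) and 25.0 kcal/mol at ωB97M-V/def2-TZVP. For the first change of basis set, set against B3LYP-D3(BJ)/def2-SVP, B3LYP-D3(BJ)/6-31G(d)//B3LYP-D3(BJ)/def2-SVP moves the barrier, counted from the reactant at its lowest located minimum, by 0.9 kcal/mol, which counts as about the same, both in electronic energy in the gas phase. For the second, set against B3LYP-D3(BJ)/def2-SVP, B3LYP-D3(BJ)/def2-TZVP//B3LYP-D3(BJ)/def2-SVP moves the barrier, counted from the reactant at its lowest located minimum, by 0.1 kcal/mol, which counts as about the same, both in electronic energy in the gas phase. The remaining case changes functional and basis set alike, and set against B3LYP-D3(BJ)/def2-SVP, M06-2X/6-31G(d)//B3LYP-D3(BJ)/def2-SVP lowers the barrier, counted from the reactant at its lowest located minimum, by 3.4 kcal/mol, both in electronic energy in the gas phase.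

Where does the step lead? The step carries a reaction energy of 17.9 kcal/mol in electronic energy between the minima at the two ends of the path at ωB97M-V/def2-TZVP//B3LYP-D3(BJ)/def2-SVP in the gas phase. The calculation also shows a reaction energy of 23.4 kcal/mol in electronic energy between the minima at the two ends of the path at B3LYP-D3(BJ)/def2-SVP in the gas phase.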